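Two bonds have to break in `COc1cccc(-[c:9]2[n:4][n:3](C)[c:2](=O)[o:1]2)c1>>COc1cccc([C:9]#[N+:4][N-:3]C)c1.O=[C:2]=[O:1]`: C9-O1 and N3-C2, and no new bond has to be made between atoms that stand apart in the reactant. The step drawn here, read from left to right, is a loss of carbon dioxide from a 1,3,4-oxadiazol-2(3H)-one to a nitrile imine. The reactant `COc1cccc(-[c:9]2[n:4][n:3](C)[c:2](=O)[o:1]2)c1` is built from two rings joined by one carbon-carbon bond. One is a benzene ring with a methoxy group, which stands meta to that joining bond. The other is a five-membered ring of two carbons, two nitrogens and one oxygen. Going round this ring, C9 is bonded to N4, N4 to N3, N3 to C2, C2 to O1, and O1 back to C9. C9 carries the benzene ring as its one substituent, and N4 carries none. N3 bears a methyl group. C2 bears an exocyclic oxygen as a carbonyl group, so it has three ring and carbonyl neighbours: N3, O1 and that oxygen. Cutting C9-O1 and N3-C2 opens the ring at two places and divides it into two fragments. One fragment holds C2, O1 and the carbonyl oxygen, and the other holds C9, N4 and N3 with their substituents. In the first, C2-O1 rises to a double bond, which gives C2 two double bonds to oxygen. The second is the open chain `C[N-:3][N+:4]#[C:9]c1cccc(OC)c1`, in which C9 and N4 are joined by a triple bond. N4 there bears a formal positive charge, and N3, beside its methyl group, a formal negative charge. Gas phase, electronic energies, barriers from the reactant at its lowest located minimum; the geometries come from B3LYP-D3(BJ)/def2-SVP. At B3LYP/def2-SVP this step's barrier is 53.5 kcal/mol, at B3LYP-D3(BJ)/def2-SVP 53.5 kcal/mol: a move by 0.0 kcal/mol. For that change the class's median is +0.1 kcal/mol over 83 steps computed alike; eight of ten lie between -0.2 kcal/mol and +0.2 kcal/mol; this step lies inside that span. The class's median move, +0.1 kcal/mol, is small: what counts on a next step of this class computed alike is the allowance: the barrier at B3LYP/def2-SVP with the median added came within 0.3 kcal/mol of the barrier at B3LYP-D3(BJ)/def2-SVP in eight of ten or more of these steps. On this step itself 53.5 kcal/mol with the median added gives 53.6 kcal/mol, 0.1 kcal/mol from the 53.5 kcal/mol at B3LYP-D3(BJ)/def2-SVP: within that allowance; with nothing added the two barriers lie 0.0 kcal/mol apart; this step is one of the 83 steps counted.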